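`COc1ccccc1[C@H:5]1[O:7][C:3](=O)[C:1]1(C)C`

The reactant has a four-membered ring, and that ring holds everything that moves here. C5 carries a hydrogen and an aryl ring, whose methoxy group stands on the carbon next to the point of attachment. C5 is also bonded to the ring oxygen O7 and to C1, and it is the one stereocentre drawn. C1 carries two methyl groups. C3 is the carbonyl carbon, bonded to O7 and to C1, and its exocyclic oxygen sits outside the ring.

The step as drawn is `COc1ccccc1[C@H:5]1[O:7][C:3](=O)[C:1]1(C)C>>COc1ccccc1[CH:5]=[C:1](C)C.O=[C:3]=[O:7]`. The step drawn here, read from left to right, is a loss of carbon dioxide from a beta-lactone ([2+2] cycloreversion to an alkene).

Reading the two sides against each other, the ring comes apart into two pairs of atoms. C1 and C5 end up in the alkene, which keeps the aryl ring, the hydrogen and both methyl groups. C3 and O7 end up in carbon dioxide with the carbonyl oxygen. C5 is a stereocentre on the left and an alkene carbon on the right. Two bonds break, and they lie opposite each other in the ring: C1-C3 and C5-O7. The other two ring bonds stay in place, and the drawing gives each a new role: C1-C5 rises to a double bond, and O7-C3 rises to a double bond.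

In what comes next, barriers are counted from the minimum at the reactant end of the path; unless something else is named they are given in electronic energy, in the gas phase, at B3LYP-D3(BJ)/def2-SVP. Throughout, the bond orders are of Wiberg's kind, in the IAO basis.

The two bonds to look at on the climb are C1-C3 and C5-O7, the pair that the drawing marks as breaking. At 4% of the stretch of the path in which the bonds change the electronic energy at B3LYP-D3(BJ)/def2-SVP in the gas phase is 15.3 kcal/mol above the minimum at the reactant end of the path, with C1-C3 at 1.52 Å (bond order 0.91), C5-O7 at 1.67 Å (0.78).

Do these two bonds change together or one after the other? Along the path C1-C3 lags behind C5-O7. C5-O7 is half changed at 38% of the stretch of the path in which the bonds change, and C1-C3 is half changed at 66% of that stretch.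

Where does the transition state lie? The transition state comes at 56% of that stretch. Judged by how far the bond changes have come, the transition state is central.

Which of the two ring bonds has come further at that point? At the transition state, C1-C3 is less advanced than C5-O7.

How high does the path reach? The calculation finds a 37.2 kcal/mol barrier in electronic energy above the minimum at the reactant end of the path at B3LYP-D3(BJ)/def2-SVP in the gas phase. Beside it stands a 44.0 kcal/mol barrier in electronic energy above the minimum at the reactant end of the path at ωB97M-V/def2-TZVP//B3LYP-D3(BJ)/def2-SVP in the gas phase.

On the far side of the transition state, the atoms to look at are again the two pairs, C1 with C3 and C5 with O7. At 100% of the stretch of the path in which the bonds change the electronic energy at B3LYP-D3(BJ)/def2-SVP in the gas phase is 8.5 kcal/mol above the minimum at the reactant end of the path, with C1-C3 at 2.27 Å (bond order 0.08), C5-O7 at 2.50 Å (0.01). The point at 100% of that stretch is not the path's end: its energy stands 21.6 kcal/mol above the minimum at the product end of the path. The calculation gives a reaction energy in electronic energy between the minima at the two ends of the path at B3LYP-D3(BJ)/def2-SVP in the gas phase that comes to -13.1 kcal/mol.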